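`C[C:9]#[CH:3].N[CH:1]=[O:7]`

Notes to self on the ring of four reacting atoms at the saddle point: C9, C3, O7 and C1. The alkyne `[CH:3]#[C:9]C` brings C9 and C3, the amide `N[CH:1]=[O:7]` brings C1 and O7. With labels the whole step is `C[C:9]#[CH:3].N[CH:1]=[O:7]>>C[C:9]1=[CH:3][O:7][CH:1]1N`.

Reading the drawn structures: C9 bears the methyl group and C3 is the terminal carbon with its hydrogen. C1 bears the amino group and is doubly bonded to O7. C9-C1 forms and C3-O7 forms, which closes the product `C[C:9]1=[CH:3][O:7][CH:1]1N`. In the same step C1-O7 drops to a single bond. The triple bond C9-C3 ends up as the double bond inside the product. Two molecules go in, one cyclic molecule comes out, and the amino group and the methyl group end up on neighbouring ring carbons.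

Geometry: the saddle point and the minima on both sides were optimised at B3LYP-D3(BJ)/def2-SVP, in the gas phase. Every other level is a single point on those structures.

Open questions for later. How high is the barrier at the geometry's own level? What do the other two levels make of this saddle point, and which way does each shift go?

Convention before any energy: barriers are counted from the separated molecules; unless something else is named they are given in electronic energy, in the gas phase, at B3LYP-D3(BJ)/def2-SVP.

At the geometry's own level the calculation gives a barrier of 46.2 kcal/mol in electronic energy above the separated molecules at B3LYP-D3(BJ)/def2-SVP in the gas phase.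

Next level by name, with the basis set kept: the single points yield a barrier of 49.3 kcal/mol in electronic energy above the separated molecules at B3LYP/def2-SVP//B3LYP-D3(BJ)/def2-SVP in the gas phase. As for the shift, in electronic energy in the gas phase, the change from B3LYP-D3(BJ)/def2-SVP to B3LYP/def2-SVP//B3LYP-D3(BJ)/def2-SVP raises the barrier, counted from the separated molecules, by 3.1 kcal/mol.

Then the remaining level, where the step has a barrier of 51.5 kcal/mol in electronic energy above the separated molecules at M06-2X/def2-TZVP//B3LYP-D3(BJ)/def2-SVP in the gas phase. For this one, in electronic energy in the gas phase, the change from B3LYP-D3(BJ)/def2-SVP to M06-2X/def2-TZVP//B3LYP-D3(BJ)/def2-SVP raises the barrier, counted from the separated molecules, by 5.3 kcal/mol.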